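Which groups sit on or next to the reacting atoms can be read off the reaction as drawn: `CCC/[C:6](C)=[S+:4]/[O-:3].FC(F)(F)[C:8]#[C:7]C(F)(F)F>>CCC[C@@:6]1(C)[S:4][O:3][C:7](C(F)(F)F)=[C:8]1C(F)(F)F`. As drawn, from left to right, this step is a 1,3-dipolar cycloaddition of a sulfine (a thiocarbonyl oxide) to an alkyne. This sulfine has two forms, and this step starts from the one with the larger group on carbon across from the oxygen; its barrier and reaction energy count from that form alone.

What does the sulfine bring to the reaction? Its carbon C6 carries a propyl group and a methyl group and is joined by a double bond to S4. S4 also carries O3. The formal positive charge stands on S4 and the formal negative charge on O3. C6 and O3 are the two ends of the three-atom unit, and they are the atoms that take up new partners.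

What does the alkyne bring? Its carbons C7 and C8 are joined by a triple bond. Each carries one trifluoromethyl group, and the two ends of the molecule are alike as drawn.

Which bonds change? Two bonds form: C6-C8 joins the sulfine carbon to one alkyne carbon, and O3-C7 joins the sulfine oxygen to the other. C6-S4 drops to a single bond. C8-C7, a triple bond in the alkyne, is a double bond in the product.

What does the product look like? It is a ring of five atoms, in the sequence C6, S4, O3, C7, C8, and it carries no formal charge. C6 has four different neighbours and is drawn with one configuration.

The geometries are those optimised in the gas phase, and a solvent model enters by single-point energies on them; barriers are heights above the separated molecules; every barrier here is an electronic energy at B3LYP-D3(BJ)/def2-SVP. This step has a barrier of 4.6 kcal/mol in the gas phase and one of 6.6 kcal/mol in a conductor-like polarizable continuum model of acetonitrile, a shift of +2.0 kcal/mol with the change of medium. Taking the 695 counted steps of the class together, a median shift of +3.1 kcal/mol is found, and a span of +1.5 kcal/mol to +4.2 kcal/mol for eight of ten; this step is one of the counted; it lies within that span. For a further step that belongs to this class, the class's rule gives that step's barrier in the conductor-like model of acetonitrile as the one in the gas phase plus 3.1 kcal/mol, the margin being 1.6 kcal/mol, the span's greatest distance from the median; the margin is on the shift alone, not on how true the continuum model is; with 1.6 kcal/mol of margin on 3.1 kcal/mol, eight cases of ten share the sign of the shift, while its size runs from +1.5 kcal/mol to +4.2 kcal/mol. Worked through for this step, 4.6 kcal/mol plus 3.1 kcal/mol equals 7.7 kcal/mol; computed in the conductor-like model of acetonitrile, the barrier is 6.6 kcal/mol, a distance of 1.1 kcal/mol, inside the margin; the barrier in the gas phase, left as it is, lies 2.0 kcal/mol from the value computed in the conductor-like model of acetonitrile. The def2-SVP basis is too small for the bonds of oxidised sulfur. On the same geometries the more reliable ωB97M-V/def2-TZVP gives this step a gas-phase barrier of 14.8 kcal/mol.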